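Let us begin with what the two paths share. We write down the same two partners for both. One is `[CH:1]#[N+:2][S-:7]`, a chain of three atoms, C1, N2 and S7, with a formal positive charge on N2 and a formal negative charge on S7. The other is `CO[C:9]1=[CH:6]CCC1=O`, a five-membered ring ketone with its carbon-carbon double bond between C6 and C9. C9 carries the methoxy group and is bonded to the ketone carbon; C6 carries one hydrogen and is bonded to a ring methylene. The ends of the chain, C1 and S7, go onto the two carbons of that double bond. Two bonds form on each path. On both, the double bond between C6 and C9 drops to a single bond, and the bond between C1 and N2, drawn triple in the chain, is drawn double in the product. Each product is drawn with two fused five-membered rings.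

Now the fork, which is a matter of orientation. On path 2, C1-C6 and S7-C9 form, and the methoxy carbon ends up bonded to sulfur: `[CH:1]#[N+:2][S-:7].CO[C:9]1=[CH:6]CCC1=O>>CO[C@:9]12C(=O)CC[C@H:6]1[CH:1]=[N:2][S:7]2`. On path 1, C1-C9 and S7-C6 form, and the methoxy carbon ends up bonded to C1: `[CH:1]#[N+:2][S-:7].CO[C:9]1=[CH:6]CCC1=O>>CO[C@:9]12C(=O)CC[C@H:6]1[S:7][N:2]=[CH:1]2`. The same atoms are on the board, and the two ends of the chain have swapped partners.

That leaves us with some open questions. How far have the new bonds come at each transition state? How evenly do they come along? How high is each barrier, and what goes with it? We need one convention for the bonds: by bond order is meant the Wiberg bond order in the IAO basis, at B3LYP-D3(BJ)/def2-SVP.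

We take path 2 and ask which of its new bonds has come further. At the transition state of path 2, S7-C9 is less advanced than C1-C6. In figures, C1-C6 has made 28% of its change in bond order at the transition state of path 2, and S7-C9 has made 12% of its change in bond order.

We ask the same of path 1, with its own pair of new bonds. C1-C9 has made 27% of its change in bond order at the transition state of path 1, and S7-C6 has made 35% of its change in bond order.

Next we turn to energies. The level is ωB97M-V/def2-TZVP//B3LYP-D3(BJ)/def2-SVP in the gas phase and the energies are given in electronic energy, unless something else is named; a barrier is counted from the separated molecules. With both saddle points on the board, going from path 2 to path 1 raises the barrier in electronic energy above the separated molecules at ωB97M-V/def2-TZVP//B3LYP-D3(BJ)/def2-SVP in the gas phase by 4.1 kcal/mol, from 7.7 kcal/mol to 11.8 kcal/mol. Path 2 is favoured over path 1, of the paths computed. We also look at the barriers from the geometry calculation itself. The barrier in electronic energy above the separated molecules at B3LYP-D3(BJ)/def2-SVP in the gas phase on path 1, 6.5 kcal/mol, is higher than that on path 2, -0.3 kcal/mol.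

What about the two products? The reaction energy in electronic energy between the separate, relaxed molecules of the two sides at ωB97M-V/def2-TZVP//B3LYP-D3(BJ)/def2-SVP in the gas phase on path 1, -43.7 kcal/mol, is higher than that on path 2, -46.9 kcal/mol.

We come back to the saddle points and ask where they stand along the way. The transition state is early in both paths. How evenly do the two bonds of each pair advance? The synchronicity at the transition state of path 1, 0.87, is larger than that at the transition state of path 2, 0.60. And how far have the pairs come on average? The mean share of their change in bond order that the two forming bonds have made at the transition state of path 2, 20%, is smaller than that at the transition state of path 1, 31%.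

Does the mean share of change in the two forming bonds go with the barrier here?

In this pair the lower barrier in electronic energy above the separated molecules at ωB97M-V/def2-TZVP//B3LYP-D3(BJ)/def2-SVP in the gas phase goes with the smaller mean share of their change in bond order that the two forming bonds have made at the transition state.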